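The bonds to be made and broken, named by their atom labels, are read off the reaction as drawn: `C[C:1]#[N+:4][O-:2].FC(F)(F)[N:6]=[CH2:9]>>C[C:1]1=[N:4][O:2][CH2:9][N:6]1C(F)(F)F`. As drawn, from left to right, this step is a 1,3-dipolar cycloaddition of a nitrile oxide to an imine. Two bonds form, C1-N6 and O2-C9, and two multiple bonds give up one bond each: C1-N4 goes from triple to double, and N6-C9 drops to a single bond. The nitrile oxide `C[C:1]#[N+:4][O-:2]` brings the three atoms C1, N4 and O2, with a methyl group on C1, a formal plus charge on N4 and a formal minus charge on O2. The imine `[CH2:9]=[N:6]C(F)(F)F` brings N6 and C9, with a trifluoromethyl group on N6 and two hydrogens on C9, its methylene end. The carbon end of the nitrile oxide, C1, takes the imine nitrogen N6, and the oxygen O2 takes the methylene carbon C9. The product `C[C:1]1=[N:4][O:2][CH2:9][N:6]1C(F)(F)F` is a ring of five atoms and carries no formal charges. In it, N6 has three bonds to carbon: C1, C9 and the carbon of the trifluoromethyl group. The structures are the gas-phase ones throughout, and a solvent model is laid on them in single-point calculations; barriers are told in electronic energy, at B3LYP-D3(BJ)/def2-SVP; as its zero a barrier has the separated molecules. This step's barrier stands at 5.0 kcal/mol in the gas phase and at 8.4 kcal/mol in a conductor-like polarizable continuum model of acetonitrile: the change of medium shifts the barrier by +3.4 kcal/mol. Taking the 73 counted steps of the class together, this change of medium moves the barrier by +2.2 kcal/mol in the median; +0.6 kcal/mol to +3.2 kcal/mol covers eight of ten steps; this step belongs to those counted and lies above that span. Turning to a further step of this class, its barrier in the gas phase plus 2.2 kcal/mol stands for the one in the conductor-like model of acetonitrile, in most cases within 1.6 kcal/mol (so far does the span reach from its median); what the margin covers is the shift's spread among the counted steps, not a model's error; the margin of this class is larger than half of its median shift (1.6 kcal/mol against 2.2 kcal/mol): in eight of ten counted steps the barrier shifts the same way, by +0.6 kcal/mol at one end and +3.2 kcal/mol at the other. Taking this step as the case, 5.0 kcal/mol plus 2.2 kcal/mol is 7.2 kcal/mol; in the conductor-like model of acetonitrile the calculation finds 8.4 kcal/mol; the two lie 1.2 kcal/mol apart, inside the margin; with nothing added the gap would be 3.4 kcal/mol; a step past the span's end nearer the median may still be inside the margin, which goes by the longer side.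

How often such an estimate holds was counted on some computed cases of the class; for further cases it may hold less often.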